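`F[C:4]F.C[C:1](C)=[CH:2]Cl>>C[C:1]1(C)[C:4](F)(F)[C@@H:2]1Cl`

`F[C:4]F.C[C:1](C)=[CH:2]C=O>>C[C:1]1(C)[C:4](F)(F)[C@H:2]1C=O`

Each of the two reactions drawn here, read from left to right, is an addition of a singlet carbene to an alkene (cyclopropanation).

The single change between the two structures lies on C2: the chloro member carries a chlorine atom there, the formyl member a formyl group. The rest of the drawings is common to both. One partner is difluorocarbene, whose carbon C4 bears the two fluorine atoms. The other partner is an alkene in which C1, bearing two methyl groups, is double-bonded to C2, and C2 also bears one hydrogen. In both reactions two bonds form, C4-C1 and C4-C2, and C1-C2 drops to a single bond. The varied group therefore stands directly on a reacting atom, one that gains a bond. Each product is a cyclopropane, a three-membered ring of C1, C2 and C4, with the chlorine atom on C2 in the chloro member and the formyl group on C2 in the formyl member.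

Each structure is the one optimised at B3LYP-D3(BJ)/def2-SVP, whatever the level of its energy; the numbers compared are electronic energies in the gas phase; a barrier means, for both members, the height above the separated molecules; which barrier is the lower is said only for gaps over 1.0 kcal/mol.

The barriers at M06-2X/def2-TZVP are 7.9 kcal/mol for the chloro member and 6.2 kcal/mol for the formyl member; between the two lies a gap of 1.7 kcal/mol, the formyl member being the lower.

At ωB97M-V/def2-TZVP one finds a barrier of 10.1 kcal/mol for the chloro member and of 8.2 kcal/mol for the formyl member; between the two lies a gap of 1.9 kcal/mol, the formyl member being the lower.

The change from M06-2X/def2-TZVP to ωB97M-V/def2-TZVP moves the chloro member's barrier by +2.2 kcal/mol and the formyl member's by +2.0 kcal/mol; the formyl member's barrier less the chloro member's makes a gap of -1.7 kcal/mol before the change and of -1.9 kcal/mol after, a move of 0.2 kcal/mol.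

Across 104 counted pairs of 75 reactions in this class, the median size of a barrier's move is 2.3 kcal/mol, that of a gap's move 0.1 kcal/mol; 0.2 kcal/mol or less holds for eight of ten gaps; 74 of the pairs have a gap that is called at M06-2X/def2-TZVP: at ωB97M-V/def2-TZVP the order is kept in 69 of these, turned round in none and too close to call in 5; this pair is one of those counted.

When a further pair of the class is taken up, take the gap at M06-2X/def2-TZVP as the estimate of the gap at ωB97M-V/def2-TZVP, usually to within 0.2 kcal/mol; against a gap's 0.1 kcal/mol, a barrier's own median move is 2.3 kcal/mol: twice as much or more; these numbers are on the change of level alone, not on how true either level is.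

This pair's gap moves by 0.2 kcal/mol, within the 0.2 kcal/mol that eight of ten keep; the order of the two holds, with the formyl member the lower at M06-2X/def2-TZVP as at ωB97M-V/def2-TZVP.

How often such an estimate holds was counted on some computed cases of the class; for further cases it may hold less often.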